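The forecaster began from one drawing: `C[C:2](=[O:9])[SiH2:7]C1CCCC1>>C[C:2][O:9][SiH2:7]C1CCCC1`. The step drawn here, read from left to right, is a 1,2-shift of silicon from carbon to oxygen in an acylsilane. A synthetic chemist can read a good deal straight off that line. On the left, C2 carries a methyl group, a double bond to O9 and the silicon atom Si7. Si7 carries two hydrogens and a cyclopentyl ring of five carbons. On the right, Si7 is attached to O9, and C2 has its methyl group and O9 as its two neighbours. So Si7-C2 breaks, Si7-O9 forms, and C2-O9 drops to a single bond. The methyl group and the ring are drawn alike on both sides.

The forecaster pictured Si7 partly bonded to C2 and O9 at once. It reasoned that the carbon-oxygen double bond would lose its pi character during the shift. The forecaster thought of the product as a carbene with a lone pair on C2. It judged that such a carbene would lie strongly uphill of the acylsilane. The new silicon-oxygen bond should soften that cost, but the forecaster argued that the carbene would still be clearly less stable. The forecaster concluded that a step this uphill should have a transition state that looks like the product. That would mean a late transition state. Si7-C2 should be largely broken there, and Si7-O9 should be largely made.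

For the two distances the forecaster reasoned from ordinary single-bond lengths. Si7-C2 should have stretched well beyond its ordinary length. Si7-O9 should have come in to a distance moderately longer than in the product. For the barrier the forecaster reasoned that the climb would have to exceed the reaction enthalpy. It assumed that a bridged shift of a silyl group would cost not very much beyond that penalty.

Now the optimised structures, one bond at a time, beginning with the bond that breaks. The acylsilane in the calculation has Si7-C2 at 1.95 Å at the reactant end of the path. The saddle point of the shift then comes with Si7-C2 at 2.07 Å at the transition state. The forecast of 2.25 Å for Si7-C2 was 0.18 Å too long.

The bond that forms comes next. The computed end point of the shift has Si7-O9 at 1.74 Å at the product end of the path. The saddle point has Si7-O9 at 1.84 Å at the transition state. The forecast of 1.90 Å for Si7-O9 was 0.06 Å too long, which counts as a hit.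

Distances tell part of the story, and the electrons tell another. By bond order is meant the Wiberg bond order in the IAO basis, by charge the IAO charge, at B3LYP-D3(BJ)/def2-SVP. The saddle-point structure has Si7-O9 with a bond order of 0.45 at the transition state and Si7-C2 with a bond order of 0.45. Beside them stands C2-O9 with a bond order of 1.59. How far have the two bonds come? Si7-O9 has made 64% of its change in bond order, and Si7-C2 has made 51% of its change in bond order. On average the two forming and breaking bonds stand at 58% of their change in bond order. The blind forecast that the transition state would be late does not hold: this is a central transition state.

The charges on the three atoms of the shift are worth a look as well. The silicon has a charge of 0.69 e on Si7 at the reactant end of the path, then a charge of 0.94 e on Si7 at the transition state. The carbon has a charge of 0.15 e on C2 at the reactant end of the path, then a charge of 0.06 e on C2 at the transition state. The oxygen has a charge of -0.39 e on O9 at the reactant end of the path, then a charge of -0.45 e on O9 at the transition state.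

That leaves the energy of the step. Energies are given in enthalpy at PBE0-D3(BJ)/def2-TZVP//B3LYP-D3(BJ)/def2-SVP in the gas phase, unless something else is named, and a barrier is counted from the minimum at the reactant end of the path. The whole step carries a 31.1 kcal/mol reaction energy in enthalpy between the minima at the two ends of the path at PBE0-D3(BJ)/def2-TZVP//B3LYP-D3(BJ)/def2-SVP in the gas phase.

A chemist choosing a solvent will ask about the medium. Going from the gas phase to the SMD (solvation model based on density) continuum model of acetonitrile at B3LYP-D3(BJ)/def2-SVP, in electronic energy, moves the barrier, counted from the reactant at its lowest located minimum, by 0.1 kcal/mol, which counts as about the same. Going from the gas phase to the SMD (solvation model based on density) continuum model of toluene at B3LYP-D3(BJ)/def2-SVP, in electronic energy, moves the barrier, counted from the reactant at its lowest located minimum, by 0.1 kcal/mol, which counts as about the same. A second pair of models covers those two solvents again. Going from the gas phase to a conductor-like polarizable continuum model of acetonitrile at B3LYP-D3(BJ)/def2-SVP, in electronic energy, moves the barrier, counted from the reactant at its lowest located minimum, by 0.3 kcal/mol, which counts as about the same. Going from the gas phase to a conductor-like polarizable continuum model of toluene at B3LYP-D3(BJ)/def2-SVP, in electronic energy, moves the barrier, counted from the reactant at its lowest located minimum, by 0.1 kcal/mol, which counts as about the same.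

Last comes the climb itself, checked across the methods. With the saddle point and the minima on both sides kept as optimised at B3LYP-D3(BJ)/def2-SVP, the barrier in enthalpy above the minimum at the reactant end of the path in the gas phase comes to 35.6 kcal/mol at B3LYP-D3(BJ)/def2-SVP, 33.1 kcal/mol at B3LYP/6-31G(d), 31.2 kcal/mol at M06-2X/6-31G(d), 35.0 kcal/mol at PBE0-D3(BJ)/def2-SVP and 31.0 kcal/mol at PBE0-D3(BJ)/def2-TZVP. The blind forecast of 32.0 kcal/mol for the barrier in enthalpy above the minimum at the reactant end of the path at PBE0-D3(BJ)/def2-TZVP//B3LYP-D3(BJ)/def2-SVP in the gas phase was 1.0 kcal/mol too high, which counts as a hit.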